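What the forecaster saw first was a six-membered ring holding one sulfur atom, set beside an open chain: `COc1ccccc1[C:5]1=[CH:2][CH:1]=[CH:6][CH2:9][S:7]1>>COc1ccccc1[C:5](/[CH:2]=[CH:1]\[CH:6]=[CH2:9])=[S:7]`. In the ring, S7 is bonded to C5 and to C9, and the sequence from S7 runs through C5, C2, C1 and C6 to C9. C5 bears the ortho-methoxyphenyl group, and C9 is the saturated methylene. In the drawn product the ring is gone: S7 is a thiocarbonyl sulfur on C5, and C9 is the methylene end of the chain. The one bond that breaks is S7-C9. In the drawing, S7-C5 rises to a double bond, C1-C2 rises to a double bond and C9-C6 rises to a double bond, while C2-C5 drops to a single bond and C6-C1 drops to a single bond.

As drawn, from left to right, this step is a six-electron ring opening of a 2H-thiopyran, in which the bond from sulfur to the saturated ring carbon breaks, to an open-chain thiocarbonyl compound with a cis middle double bond.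

The forecaster reasoned that the cyclic form should be the more stable of the two. It reasoned that a carbon-sulfur single bond plus a carbon-carbon double bond in the ring should be worth more than the weak carbon-sulfur double bond of the open form, so the opening should be uphill, though its tally was mistaken: the net trade is only a carbon-sulfur sigma bond for a carbon-sulfur pi bond. The forecaster thought that the ortho-methoxyphenyl group should help the product side by conjugating with the thiocarbonyl. It reasoned that the ortho substituent should also force a twist and limit that help. The forecaster expected the breaking bond to be compensated by pi-bond formation along the whole chain. It judged that sulfur should hold the ring more tightly than in the pyran analogue, and that the thiocarbonyl compound should be a poorer product. The forecaster concluded that the barrier should stand above that of the pyran analogue and beneath that of a simple heavy-atom homolysis. The forecaster argued that an opening that climbs should have a transition state resembling the open product more than the ring. It expected S7-C9 to be stretched well beyond a normal carbon-sulfur single bond at that point. The forecaster concluded that the transition state would be late.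

With the ring and the chain both in view, the energies come next. The level is ωB97M-V/def2-TZVP//B3LYP-D3(BJ)/def2-SVP in the gas phase, the energies are given in electronic energy and a barrier is counted from the minimum at the reactant end of the path, unless something else is named. For the step from ring to chain, the calculation finds a reaction energy of 26.0 kcal/mol in electronic energy between the minima at the two ends of the path at ωB97M-V/def2-TZVP//B3LYP-D3(BJ)/def2-SVP in the gas phase.

The medium is the first question to settle on the way to the barrier. Going from the gas phase to the SMD (solvation model based on density) continuum model of toluene at B3LYP-D3(BJ)/def2-SVP, in electronic energy, moves the barrier, counted from the reactant at its lowest located minimum, by 0.1 kcal/mol: the two values count as about the same. Going from the gas phase to a conductor-like polarizable continuum model of acetonitrile at B3LYP-D3(BJ)/def2-SVP, in electronic energy, moves the barrier, counted from the reactant at its lowest located minimum, by 0.6 kcal/mol: the two values count as about the same.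

How high is the barrier itself? In the calculation, keeping the structures of the saddle point and of the minima on both sides as B3LYP-D3(BJ)/def2-SVP gave them, the barrier in electronic energy above the minimum at the reactant end of the path in the gas phase is 26.3 kcal/mol at B3LYP-D3(BJ)/def2-SVP, 31.1 kcal/mol at M06-2X/6-311+G(d,p), 31.8 kcal/mol at M06-2X/6-31G(d), 31.6 kcal/mol at PBE0-D3(BJ)/def2-TZVP and 33.1 kcal/mol at ωB97M-V/def2-TZVP. The blind forecast of 30.0 kcal/mol for the barrier in electronic energy above the minimum at the reactant end of the path at ωB97M-V/def2-TZVP//B3LYP-D3(BJ)/def2-SVP in the gas phase lies 3.1 kcal/mol under the calculated value.

The next question concerns the saddle point between ring and chain. The optimised structure there has a single imaginary frequency of 281i cm-1, and the path runs in one stage.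

Attention turns now to the bond that breaks. The optimised structures show an S7-C9 distance of 1.83 Å at the reactant end of the path and an S7-C9 distance of 2.61 Å at the transition state. The forecast of 2.40 Å for S7-C9 is 0.21 Å shorter than the calculated value.

For what comes next, bond orders are Wiberg bond orders in the IAO basis and charges are IAO charges, at B3LYP-D3(BJ)/def2-SVP. The computed charges at one end of the breaking bond are a charge of 0.15 e on S7 at the reactant end of the path and a charge of -0.07 e on S7 at the transition state. At its other end stand a charge of -0.32 e on C9 at the reactant end of the path and a charge of -0.21 e on C9 at the transition state.

How far have the bonds of the ring come at the saddle point? The transition state carries a bond order of 0.30 for S7-C9, and S7-C9 has covered 75% of the way to its product bond order. Among the three bonds drawn double in the chain, the transition state shows a bond order of 1.50 for S7-C5, a bond order of 1.58 for C9-C6 and a bond order of 1.49 for C1-C2. Of the two bonds drawn double in the ring, it shows a bond order of 1.32 for C6-C1 and a bond order of 1.30 for C2-C5. The blind forecast that the transition state would be late holds: the transition state is late.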